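`Brc1ccc([C:9]#[N+:7][CH2-:2])cc1.c1coc([C:8]#[N:3])n1`

What happens to the barrier when the group on C8 goes from 3,5-difluorophenyl to oxazol-2-yl? Notes on the oxazol-2-yl member as drawn: `Brc1ccc([C:9]#[N+:7][CH2-:2])cc1.c1coc([C:8]#[N:3])n1>>Brc1ccc([C:9]2=[N:7][CH2:2][N:3]=[C:8]2c2ncco2)cc1`. One partner is `Brc1ccc([C:9]#[N+:7][CH2-:2])cc1`: a bromophenyl ring on C9, then N7, then the methylene end C2. The other partner is `c1coc([C:8]#[N:3])n1`, a cyano group whose carbon C8 carries the oxazol-2-yl ring and whose nitrogen is N3. In the 3,5-difluorophenyl member that partner is `Fc1cc(F)cc([C:8]#[N:3])c1`, and the bromophenyl partner is the same one. Reading the drawing, two bonds form: C9-C8 and C2-N3. The product `Brc1ccc([C:9]2=[N:7][CH2:2][N:3]=[C:8]2c2ncco2)cc1` has a five-membered ring. The group that changes sits directly on C8, an atom that gains a bond, while N3 is the other end of the cyano group, one atom away from that group.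

Questions to keep open. How high is the barrier in each member? Does the change show at C9-C8, the bond on C8 itself, or at C2-N3, or at both? Where does each step end?

What follows is electronic energy at ωB97M-V/def2-TZVP on geometries from B3LYP-D3(BJ)/def2-SVP in the gas phase, with each barrier counted from the separated molecules, wherever nothing else is named. Now the one change set against the barrier: from the 3,5-difluorophenyl member to the oxazol-2-yl member the barrier in electronic energy above the separated molecules at ωB97M-V/def2-TZVP//B3LYP-D3(BJ)/def2-SVP in the gas phase goes down by 2.1 kcal/mol, from 5.7 kcal/mol to 3.6 kcal/mol.

Next, each member's transition state, bond by bond. The charges are IAO charges and the bond orders are of Wiberg's kind, in the IAO basis, at B3LYP-D3(BJ)/def2-SVP. As for position on the path, the transition state is early in both members. Start at the carbon that bears the group. The 3,5-difluorophenyl member shows lengths of 2.25 Å for C9-C8 and 2.34 Å for C2-N3 at the transition state of the 3,5-difluorophenyl member, and the oxazol-2-yl member shows lengths of 2.23 Å for C9-C8 and 2.41 Å for C2-N3 at the transition state of the oxazol-2-yl member. The two members are about the same in the C9-C8 distance, the charge on C9, the charge on C2 and the charge on C8, all at the transition state. Then C2-N3, at the other end of the cyano group: C2-N3 at the transition state of the oxazol-2-yl member, 2.41 Å, is longer than that bond at the transition state of the 3,5-difluorophenyl member, 2.34 Å. Now the nitrogen of that bond: the 3,5-difluorophenyl member carries a charge of -0.29 e on N3 at the transition state of the 3,5-difluorophenyl member, and the oxazol-2-yl member carries a charge of -0.27 e on N3 at the transition state of the oxazol-2-yl member. Looking at how the two new bonds stand against each other, C9-C8 and C2-N3 are about equally far along at the transition state of the 3,5-difluorophenyl member.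

Where does the step end, once the ring is closed? The reaction energy in electronic energy between the separate, relaxed molecules of the two sides at ωB97M-V/def2-TZVP//B3LYP-D3(BJ)/def2-SVP in the gas phase for the oxazol-2-yl member, -68.0 kcal/mol, is lower than that for the 3,5-difluorophenyl member, -65.6 kcal/mol.

Does the barrier go along with the C2-N3 distance at the transition state?

In this pair the lower barrier in electronic energy above the separated molecules at ωB97M-V/def2-TZVP//B3LYP-D3(BJ)/def2-SVP in the gas phase goes with the longer C2-N3 distance at the transition state.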